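`O=c1o[cH:3][cH:5][cH:9][cH:8]1.C1CC1[CH:1]=[CH2:2]>>O=C1O[C@@H:3]2[CH:5]=[CH:9][C@H:8]1[C@@H:1](C1CC1)[CH2:2]2`

`O=c1o[cH:3][cH:5][cH:9][cH:8]1.FC(F)(F)[CH:1]=[CH2:2]>>O=C1O[C@@H:3]2[CH:5]=[CH:9][C@H:8]1[C@@H:1](C(F)(F)F)[CH2:2]2`

One class holds both reactions shown: taken from left to right as drawn, either one is a Diels-Alder reaction of a 2-pyrone with an alkene.

Both reactions start from the same pyrone, whose ring carries C8 on the carbonyl carbon and C3 on the ring oxygen, with C5 and C9 between them. Beside it on the left-hand side of the cyclopropyl member and of the trifluoromethyl member stands an alkene, C1-C2, with C2 as its methylene end. The right-hand side of each is one bicyclic molecule: a six-membered carbon ring spanned by the ester group of the former pyrone. Two bonds are new on that side, and they are the same in both reactions: C8-C1 forms and C3-C2 forms. No pair of atoms bonded on the left-hand side is parted on the right-hand side. C1-C2 drops to a single bond, C8-C9 drops to a single bond and C5-C3 drops to a single bond, while C9-C5 rises to a double bond. The one group that is changed stands on C1: a cyclopropyl group in the cyclopropyl member, a trifluoromethyl group in the trifluoromethyl member. On the left-hand side it is attached to the alkene carbon C1; on the right-hand side it is attached to C1 as a ring carbon bonded to C8 and C2, so on each side it sits directly on an atom whose bonds change.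

The four numbers rest on the structures optimised at B3LYP-D3(BJ)/def2-SVP, on which the harmonic frequencies are computed at the same level; the level B3LYP-D3(BJ)/def2-SVP and the gas phase are common to the four reaction energies; either member's reaction energy is a difference between the separate, relaxed molecules of the two sides: right-hand side less left-hand side; lower means more negative or less positive, and a lower member is named only where the two differ by more than 1.0 kcal/mol; the conditions behind a free energy are an ideal gas at 1 atm for each molecule, and 298.15 K; both reactions join two molecules into one; the entropy lost with the free motion of two molecules enters only the free energy, with a plus sign. The cyclopropyl member has a reaction energy of -25.6 kcal/mol in electronic energy, the trifluoromethyl member one of -29.2 kcal/mol: the trifluoromethyl member is lower in reaction energy by 3.6 kcal/mol. In free energy the reaction energy of the cyclopropyl member is -7.0 kcal/mol and that of the trifluoromethyl member -10.4 kcal/mol: the trifluoromethyl member is lower in reaction energy by 3.4 kcal/mol. The trifluoromethyl member's reaction energy less the cyclopropyl member's equals the energy of an exchange on paper, in which the trifluoromethyl member's reaction runs forwards and the cyclopropyl member's backwards. The step from electronic energy to free energy changes the reaction energy of the cyclopropyl member by +18.6 kcal/mol and that of the trifluoromethyl member by +18.8 kcal/mol; the difference reads -3.6 kcal/mol in electronic energy and -3.4 kcal/mol in free energy and so changes by 0.2 kcal/mol. From 125 reactions of this class 178 pairs were formed and counted: 0.3 kcal/mol is the median size of a difference's change, 18.7 kcal/mol that of a reaction energy's shift; in eight pairs out of ten the change is 0.7 kcal/mol or less; 124 pairs can be ranked in electronic energy, and in free energy the ranking is unchanged in 109, reversed in none and lost, as too close, in 15; this pair was itself counted. Looking ahead to the next pair of this class, the difference in free energy can be put equal to the one in electronic energy, a rule that is off by 0.7 kcal/mol or less eight times out of ten; the lower member stays the lower in 109 of 124 pairs that can be ranked; the 0.3 kcal/mol of a difference compares with 18.7 kcal/mol for a reaction energy on its own: at least double; agreement between the two settings is counted; the accuracy of the harmonic treatment is a separate matter. For this pair the rule is off by 0.2 kcal/mol, a miss within the 0.7 kcal/mol that covers eight pairs in ten; the trifluoromethyl member stays the lower member, in electronic energy and in free energy.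

How often such an estimate holds was counted on some computed cases of the class; for further cases it may hold less often.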